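The ring in which the bonds change has six atoms at the saddle point of `[H]/N=C(\C)[C:2]#[CH:9].[CH2:8]=[CH2:3]>>[H]/N=C(\C)[CH:2]=[CH2:9].[CH:8]#[CH:3]`. Going round that ring at the saddle point, the atoms are C2, H3, C3, C8, H8 and C9. What do the drawn structures demand? H3-C3 breaks and H3-C2 forms, while C8-H8 breaks and C9-H8 forms. C3-C8 rises to a triple bond, and C2-C9 drops to a double bond. Those structures name the bonds that change; they put no height on the saddle point.

A barrier is always a barrier at some level, so the level of the geometry has to be known at the outset. The saddle point and the minima on both sides were optimised at B3LYP-D3(BJ)/def2-SVP in the gas phase, and every other level here is a single point on those geometries. What barrier does the geometry's own level give? What does each of the other levels give for this same saddle point? What reaction energy belongs to each level? And how far does each barrier lie from the one at the geometry's own level?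

What follows is electronic energy at B3LYP-D3(BJ)/def2-SVP in the gas phase wherever nothing else is named, with each barrier counted from the separated molecules. The calculation starts from a barrier of 45.9 kcal/mol in electronic energy above the separated molecules at B3LYP-D3(BJ)/def2-SVP in the gas phase. Taking the single points one level at a time, the first yields a barrier of 50.2 kcal/mol in electronic energy above the separated molecules at B3LYP/def2-SVP//B3LYP-D3(BJ)/def2-SVP in the gas phase. The second brings a barrier of 54.1 kcal/mol in electronic energy above the separated molecules at M06-2X/def2-TZVP//B3LYP-D3(BJ)/def2-SVP in the gas phase. The third brings a barrier of 54.3 kcal/mol in electronic energy above the separated molecules at ωB97M-V/def2-TZVP//B3LYP-D3(BJ)/def2-SVP in the gas phase.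

Now the two sides of the reaction, taken in the same order. The geometry's own level has a reaction energy in electronic energy between the separate, relaxed molecules of the two sides at B3LYP-D3(BJ)/def2-SVP in the gas phase that comes to -1.5 kcal/mol. The first single point yields a reaction energy in electronic energy between the separate, relaxed molecules of the two sides at B3LYP/def2-SVP//B3LYP-D3(BJ)/def2-SVP in the gas phase that comes to -0.6 kcal/mol. The second brings a reaction energy in electronic energy between the separate, relaxed molecules of the two sides at M06-2X/def2-TZVP//B3LYP-D3(BJ)/def2-SVP in the gas phase that comes to -2.6 kcal/mol. The third brings a reaction energy in electronic energy between the separate, relaxed molecules of the two sides at ωB97M-V/def2-TZVP//B3LYP-D3(BJ)/def2-SVP in the gas phase that comes to -2.4 kcal/mol.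

How large is each difference in the barrier, then? One term can be asked about on its own, and the calculation answers: at B3LYP-D3(BJ)/def2-SVP, in electronic energy, the D3(BJ) dispersion term lowers the barrier, counted from the separated molecules, by 4.2 kcal/mol. Turning to the other two single points, set against B3LYP-D3(BJ)/def2-SVP, M06-2X/def2-TZVP//B3LYP-D3(BJ)/def2-SVP raises the barrier, counted from the separated molecules, by 8.2 kcal/mol, both in electronic energy in the gas phase. And for the last of them, set against B3LYP-D3(BJ)/def2-SVP, ωB97M-V/def2-TZVP//B3LYP-D3(BJ)/def2-SVP raises the barrier, counted from the separated molecules, by 8.4 kcal/mol, both in electronic energy in the gas phase.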